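How do I read the step `C[C:6](C)=[CH:9][CH:7](C)[OH:5]>>C[C:6](C)([OH:5])/[CH:9]=[CH:7]/C`, and what margin do I keep on the barrier of a further step of the same class?

Start with what has to be made and broken: C6-O5 has to form, and C7-O5 has to break, and O5 is the one oxygen in the molecule. The bonds that change in this step: a carbon-oxygen bond forms, a carbon-oxygen bond breaks, a carbon-carbon single bond becomes a double bond and a carbon-carbon double bond becomes a single bond; the members of its class, steps that start from one molecule, drawn from two public data sets and recomputed here, share this pattern. The class takes in which changing bonds share an atom and leaves out all else in a structure; in size the members go up to 10 non-hydrogen atoms.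

Now look at the atoms. The reactant is an open-chain secondary alcohol of six carbons. C7 bears O5 as a hydroxyl group, along with one methyl group and one hydrogen, and a single bond joins it to C9. C9 is an alkene carbon with one hydrogen, and its double bond runs to C6, which bears two methyl groups and no hydrogen. C9 is thus the middle atom of a three-carbon allyl unit, with C7 at one end and C6 at the other, and O5 has to cross from the one end to the other. At the saddle point the reacting atoms O5, C6, C9 and C7 form a ring of four atoms. C6-C9 drops to a single bond, and C7-C9 rises to a double bond. The product is a tertiary alcohol and an isomer of the reactant: C6 now bears the hydroxyl group beside its two methyl groups, and the new double bond is drawn trans, with C6 on C9 and the methyl group on C7 on opposite sides.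

The two barriers told here count from the minimum at the reactant end of the path; in this class one molecule passes through the saddle point; all at B3LYP-D3(BJ)/def2-SVP, geometries and harmonic frequencies too, as an ideal gas at 298.15 K and 1 atm. A free energy of activation holds more than the electronic barrier: the changes in zero-point energy and thermal enthalpy, and the entropy change times minus the temperature. This step's barrier is 64.9 kcal/mol in electronic energy and 62.6 kcal/mol in free energy: a correction of -2.3 kcal/mol. Counted over 284 of the class's steps, the correction has a median of -2.2 kcal/mol; the middle four fifths reach from -3.3 kcal/mol to -0.7 kcal/mol; the step told here lies inside that range. The rule to carry over: electronic barrier less 2.2 kcal/mol gives the barrier in free energy, within 1.5 kcal/mol for at least four in five counted steps. On this step the rule predicts 62.7 kcal/mol, the calculation finds 62.6 kcal/mol, 0.1 kcal/mol away, inside the margin.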